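A forecaster for this step could see the structures and the bonds that change, along with the level and the medium, but it could see no number from the calculation. The step as drawn is `O[C@@H]1[C@@H](n2cccc2[CH:3]=[O:4])O[C@H]([C@@H]1O)CO.O=[C:5]([C@@H]1CCC[N:2]1/[CH:1]=[CH:11]\C)[OH:8]>>c1(n([C@@H]2[C@@H](O)[C@@H](O)[C@H](CO)O2)ccc1)[C@H:3]([C@@H:11](/[CH:1]=[N+:2]1/CCC[C@H]1[C:5]([O-:8])=O)C)[OH:4]`.

As drawn, the step is an addition of a proline enamine to an aldehyde.

In the substrate, C3 is the aldehyde carbon, double-bonded to O4 and attached to a pyrrole ring. The nitrogen of that pyrrole carries a sugar. In the propanal proline enamine, C1 and C11 are joined by a double bond, C11 bears a methyl group and C1 is attached to N2, the nitrogen of the proline ring. The carboxylic acid on that ring contains C5, O8 and H8. Two bonds form, C3-C11 and O4-H8, and H8-O8 breaks. In the product, C1-C11 becomes a single bond, N2-C1 turns into a double bond and O4-C3 drops to a single bond. The drawn product has a formal positive charge on N2 and a formal negative charge on O8.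

The forecaster reasoned that all of this would occur in one cyclic arrangement. It expected the new carbon-carbon bond to build up negative charge on O4 and positive charge on N2. In the gas phase, that separation of charge should be costly. The forecaster concluded that O4 should be strongly basic at the transition state. H8 should then sit near the midpoint between O8 and O4. It reasoned that H8 would lie slightly nearer O4 because an incipient alkoxide would be far more basic than a carboxylate.

The forecaster then turned to the energy. It judged that the pyrrole ring would make the aldehyde a poorer electrophile and that this would raise the intrinsic barrier. It reasoned that attraction between the acid and the carbonyl group would offset much of that barrier. It expected dispersion between the two molecules to help in the same direction. The electronic barrier should nevertheless stay positive.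

The calculation comes next.

Behind the energies and coordinates stands OrbMol v2 (a neural network potential).

Numbers mean gas-phase electronic energy, measured from the isolated molecules.

For this step the computation shows a 10.3 kcal/mol barrier. The blind forecast of 7.0 kcal/mol for the barrier lies 3.3 kcal/mol under the calculated value. The path started from one starting conformer.

The overall step carries a -14.5 kcal/mol reaction energy, between the separated, relaxed molecules of both sides.

The geometry of the saddle point is the remaining question, and bond orders describe it in a first pass. The bond orders are Wiberg values, by GFN2-xTB. The bonds of the enamine carbons show C3-C11 with a bond order of 0.46 in the transition structure, with C1-C11 with a bond order of 1.34 and N2-C1 with a bond order of 1.41. The two carbon-oxygen bonds that appear on the list show O4-C3 with a bond order of 1.37 and O8-C5 with a bond order of 1.25. The two bonds to the transferring hydrogen show H8-O8 with a bond order of 0.67 and O4-H8 with a bond order of 0.17.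

Distances give the second view of the same structure. For the new carbon-carbon bond, the optimised structures have C3-C11 at 1.59 Å at the path's end and C3-C11 measuring 1.91 Å in the transition structure. On the acid side of the transferring hydrogen, the computed values are H8-O8 measuring 0.98 Å at the reactant end and H8-O8 measuring 1.04 Å in the transition state. The guess of 1.23 Å for H8-O8 is 0.19 Å longer than the calculated value.

The carbonyl side of that hydrogen remains. Here the computed values are O4-H8 measuring 0.98 Å in the path's last minimum and O4-H8 measuring 1.45 Å at the transition state. The forecast of 1.19 Å for O4-H8 is 0.26 Å shorter than the calculated value. The potential imitates ωB97M-V with def2-TZVPD. The energy of the saddle point was lowered by three tenths of a kcal/mol, to agree with DFT on like steps. Electronic energies hold no zero-point energy, while a hydrogen moves in this step. The drawing leaves out a hydrogen bond from a hydroxyl hydrogen of the substrate to a carbonyl oxygen of the propanal proline enamine, present at the start and at the end.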